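Two groups sit beside the reacting atoms in `COC(=O)c1ccc([C:1]#[N+:7][N-:4][C:6](OC)=[O:3])cc1>>COC(=O)c1ccc(-[c:1]2[o:3][c:6](OC)[n:4][n:7]2)cc1`: a benzene ring with a methyl ester para to C1, attached at C1 itself, and a methoxy group on C6.

As drawn, from left to right, this step is a ring closure of an N-acyl nitrile imine to a 1,3,4-oxadiazole. The ring closes through the carbonyl oxygen of the alkoxycarbonyl group on nitrogen, not through that group's alkoxy oxygen.

The reactant is one open chain of five reacting atoms, running C1, N7, N4, C6, O3. C1 carries the benzene ring and is joined to N7 by a triple bond. N7 bears a formal plus charge and is joined by a single bond to N4. N4 bears a formal minus charge, has no hydrogen, and is joined by a single bond to C6. C6 is the carbonyl carbon: it has O3 on a double bond and the methoxy group beside it. C6, its two oxygens and the methyl of the methoxy group make up the methoxycarbonyl group on N4. O3 is bonded to C6 alone, and C1 and O3 stand at the two ends of the chain.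

One bond forms in this step: C1-O3, which joins those two ends. C1-N7 drops from a triple to a double bond. C6-O3 drops to a single bond. N4-C6 rises to a double bond. The product is neutral as drawn, and it is an isomer of the reactant. Its new five-membered ring is made of O3, C1, N7, N4 and C6, with C1 now bearing the benzene ring, and C6 bearing the methoxy group.

Both barriers count from the reactant at its lowest located minimum, at B3LYP-D3(BJ)/def2-SVP, with geometries and harmonic frequencies of that level, as an ideal gas at 298.15 K and 1 atm; in this class one molecule passes through the saddle point. A Gibbs free energy of activation adds to the electronic barrier the changes in zero-point energy, thermal enthalpy and, times minus the temperature, entropy. The electronic barrier of this step, 11.3 kcal/mol, becomes 12.2 kcal/mol in free energy: the correction amounts to +0.9 kcal/mol. A lone molecule gives up neither its translation nor much of its rotation on the way up, so the entropy term stays small: +2.0 kcal/mol. Among 102 steps of this class the correction runs from +0.4 kcal/mol to +1.4 kcal/mol in four cases of five, with +0.8 kcal/mol as its median; the step told here lies inside that range. For a further step of the class: its electronic barrier plus 0.8 kcal/mol, margin 0.6 kcal/mol: enough in at least four of five counted steps. 11.3 kcal/mol plus 0.8 kcal/mol makes 12.1 kcal/mol; computed: 12.2 kcal/mol; the gap, 0.1 kcal/mol, lies inside the margin.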